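Which bonds have to be made and broken in `CC(C)[C:5]([C-:7](C#N)[N+:8](C)=[CH2:1])=[O:2]>>CC(C)[C:5]1=[C:7](C#N)[N:8](C)[CH2:1][O:2]1`? One bond forms, C1-O2, and the drawing shows none that breaks. In the same step, N8-C1 drops to a single bond, C5-O2 drops to a single bond, and C7-C5 rises to a double bond.

What do the atoms carry on each side? In the reactant, C7 bears the cyano group and a formal negative charge, N8 bears a methyl group and a formal positive charge, and C5 bears an isopropyl group. C1 is the methylene end on N8, and O2 is the carbonyl oxygen on C5. The product carries no formal charges, and O2, C1, N8, C7 and C5 make up its five-membered ring. The step drawn here, read from left to right, is a ring closure of an acyl azomethine ylide to a 4-oxazoline.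

Where do the structures come from? The saddle point and the minima on both sides were optimised at B3LYP-D3(BJ)/def2-SVP, and each further level in this text is a single point on those structures. Energies are given in electronic energy at B3LYP-D3(BJ)/def2-SVP in the gas phase, unless something else is named, and a barrier is counted from the reactant at its lowest located minimum.

How high is the saddle point, and what lies between the two sides? The optimised structures give the step a barrier of 10.6 kcal/mol in electronic energy above the reactant at its lowest located minimum at B3LYP-D3(BJ)/def2-SVP in the gas phase. Reactant and product are separated by a -2.2 kcal/mol reaction energy in electronic energy between the separate, relaxed molecules of the two sides at B3LYP-D3(BJ)/def2-SVP in the gas phase. How far do these two numbers differ from level to level?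

The next question goes to B3LYP-D3(BJ)/def2-TZVP, with its other basis set. There the step comes out with a barrier of 10.3 kcal/mol in electronic energy above the reactant at its lowest located minimum at B3LYP-D3(BJ)/def2-TZVP//B3LYP-D3(BJ)/def2-SVP in the gas phase. For the two sides, the single points yield a -1.6 kcal/mol reaction energy in electronic energy between the separate, relaxed molecules of the two sides at B3LYP-D3(BJ)/def2-TZVP//B3LYP-D3(BJ)/def2-SVP in the gas phase. Set against B3LYP-D3(BJ)/def2-SVP, B3LYP-D3(BJ)/def2-TZVP//B3LYP-D3(BJ)/def2-SVP moves the barrier, counted from the reactant at its lowest located minimum, by 0.3 kcal/mol, which counts as about the same, both in electronic energy in the gas phase.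

What does PBE0-D3(BJ)/def2-SVP make of the same saddle point? Here the step faces a barrier of 9.7 kcal/mol in electronic energy above the reactant at its lowest located minimum at PBE0-D3(BJ)/def2-SVP//B3LYP-D3(BJ)/def2-SVP in the gas phase. Product and reactant stand apart by a -6.4 kcal/mol reaction energy in electronic energy between the separate, relaxed molecules of the two sides at PBE0-D3(BJ)/def2-SVP//B3LYP-D3(BJ)/def2-SVP in the gas phase. Set against B3LYP-D3(BJ)/def2-SVP, PBE0-D3(BJ)/def2-SVP//B3LYP-D3(BJ)/def2-SVP moves the barrier, counted from the reactant at its lowest located minimum, by 0.9 kcal/mol, which counts as about the same, both in electronic energy in the gas phase.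

And with PBE0-D3(BJ)/def2-TZVP? The single points on the saddle point and the reactant yield a barrier of 9.3 kcal/mol in electronic energy above the reactant at its lowest located minimum at PBE0-D3(BJ)/def2-TZVP//B3LYP-D3(BJ)/def2-SVP in the gas phase. Across the whole step there is a -6.7 kcal/mol reaction energy in electronic energy between the separate, relaxed molecules of the two sides at PBE0-D3(BJ)/def2-TZVP//B3LYP-D3(BJ)/def2-SVP in the gas phase. Set against B3LYP-D3(BJ)/def2-SVP, PBE0-D3(BJ)/def2-TZVP//B3LYP-D3(BJ)/def2-SVP lowers the barrier, counted from the reactant at its lowest located minimum, by 1.3 kcal/mol, both in electronic energy in the gas phase.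

One level remains, M06-2X/6-311+G(d,p), and the same two questions go to it. How high is the saddle point there? The step carries a barrier of 11.5 kcal/mol in electronic energy above the reactant at its lowest located minimum at M06-2X/6-311+G(d,p)//B3LYP-D3(BJ)/def2-SVP in the gas phase. What lies between the two sides? Reactant and product are separated by a -7.1 kcal/mol reaction energy in electronic energy between the separate, relaxed molecules of the two sides at M06-2X/6-311+G(d,p)//B3LYP-D3(BJ)/def2-SVP in the gas phase. Set against B3LYP-D3(BJ)/def2-SVP, M06-2X/6-311+G(d,p)//B3LYP-D3(BJ)/def2-SVP moves the barrier, counted from the reactant at its lowest located minimum, by 0.8 kcal/mol, which counts as about the same, both in electronic energy in the gas phase.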